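What does this nitrone do with the alkyne, and how high is the barrier for that step?

Let us take it slowly, from the drawing, one atom at a time: `C/[N+:4]([O-:9])=[CH:2]/c1ccccc1F.FC(F)(F)[C:5]#[CH:1]>>C[N:4]1[O:9][C:5](C(F)(F)F)=[CH:1][C@H:2]1c1ccccc1F`. In the nitrone, C2 carries one hydrogen and a phenyl ring with a fluorine ortho to the point of attachment, and C2 is doubly bonded to N4. N4 carries a methyl group and the formal positive charge, and O9, bonded to N4, carries the formal negative charge. The three atoms C2, N4 and O9 are the reacting unit of this partner. In the alkyne, C1 is the terminal carbon with its hydrogen, C5 bears the trifluoromethyl group, and a triple bond joins the two.

Now follow these atoms into the product. Its ring holds five atoms, in the sequence N4, O9, C5, C1, C2. You can read straight off that sequence which end meets which: C2 is joined to the terminal carbon C1, and O9 is joined to C5, the carbon with the trifluoromethyl group. That makes two new bonds, C2-C1 and O9-C5, and both form in the same step. C2-N4 drops to a single bond. C1-C5 drops to a double bond, which stays in the ring with its hydrogen on C1. N4 and O9 remain bonded to each other, and the product as drawn has no formal charges on them. C2 now carries four different groups: hydrogen, the fluorophenyl ring, N4 and C1.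

At the saddle point the reacting atoms form a ring of five atoms. So much the drawing can tell you; the height of that saddle point has to come from calculation, and that is where we turn now.

No structure was relaxed in a solvent: each number there rests on single points at the gas-phase geometries and is set against the gas phase; energies are electronic, at B3LYP-D3(BJ)/def2-SVP, the barrier counted from the complex of the two partners; 0.5 kcal/mol or less counts as about the same.

The calculation gives this cycloaddition a barrier of 14.1 kcal/mol in the gas phase.

The conductor-like model raises the barrier by 1.1 kcal/mol in acetonitrile and raises it by 0.6 kcal/mol in toluene.

SMD raises the barrier by 0.7 kcal/mol in acetonitrile and raises it by 0.4 kcal/mol in toluene: the second counts as about the same as in the gas phase.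

For each solvent the two continuum models, the conductor-like one and SMD, give barriers within 0.5 kcal/mol of each other.

By charge is meant the IAO charge.

The labelled atoms are C1, C2, N4, C5 and O9 of the drawn product ring, and at them C2-C1 and O9-C5 form, C2-N4 drops to a single bond and C1-C5 drops to a double bond.

The labelled atoms bear 0.24 e less charge, whatever its sign, at the transition state than at the reactant end of the path.

Of every 100 steps computed alike whose labelled atoms bear over 0.10 e less charge, signs aside, at the transition state, acetonitrile in the conductor-like model lowers the barrier in 31, leaves it about the same in 36 and raises it in 33: this step is one of the 33 with the higher barrier; in SMD acetonitrile raises this step's barrier.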